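The reactant `C[C:5](C)=[C:6](O)N[C:7](=O)[NH2:9]` carries two methyl groups on C5, the outer carbon of a carbon-carbon double bond. Its inner carbon C6 bears a hydroxyl group and a nitrogen with one hydrogen, and this nitrogen links C6 to the carbonyl carbon C7. C7 in turn holds the terminal amino group N9. In the product `C[C:5](C)([C:6]1(O)N[C:7]1=O)[NH2:9]` the amino group stands on C5, beside the two methyl groups, and C6, the linking nitrogen and C7 make up a ring of three atoms in which C7 keeps its carbonyl oxygen. Read from the drawings, C6-C7 forms, C5-N9 forms and C7-N9 breaks, while C6-C5 drops to a single bond. The reacting atoms C5, C6, C7 and N9 are joined in a ring of four atoms at the transition state.

From the structures alone, the forecaster pictured C6 attacking the carbonyl carbon C7 to close the small ring, which it thought would leave C5 short of electrons. The forecaster reasoned that the amino group would have to detach appreciably from C7 before it could reach C5, so it expected C7-N9 to change before C5-N9. The forecaster judged that the small ring with its carbonyl group and the loss of the conjugated system would make the product costly, and it therefore expected a late transition state. The forecaster argued that these costs and the transfer of a group across the carbon framework should make the barrier very high. The forecaster thought that ring closure would go ahead of the nitrogen migration, and it expected the path to run in two stages.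

Two conventions are needed to follow the path. On energies, barriers are counted from the minimum at the reactant end of the path; unless something else is named they are given in electronic energy, in the gas phase, at B3LYP-D3(BJ)/def2-SVP. On the bonds, by bond order is meant the Wiberg bond order in the IAO basis, by charge the IAO charge.

The place to begin is the start of the stretch, where the question is how C6 stands to C7 and how N9 stands to its two carbon neighbours: at 1% of the stretch of the path in which the bonds change the electronic energy at B3LYP-D3(BJ)/def2-SVP in the gas phase is 50.1 kcal/mol above the minimum at the reactant end of the path, with C6-C7 at 2.13 Å (bond order 0.06), C5-N9 at 2.75 Å (0.00), C7-N9 at 1.43 Å (1.05). What to look at next is the top of the path. There the calculation gives a barrier of 99.2 kcal/mol in electronic energy above the minimum at the reactant end of the path at B3LYP-D3(BJ)/def2-SVP in the gas phase, and on the same geometries a second functional yields a barrier of 95.1 kcal/mol in electronic energy above the minimum at the reactant end of the path at ωB97M-V/def2-TZVP//B3LYP-D3(BJ)/def2-SVP in the gas phase. As to the height, the blind forecast of 65.0 kcal/mol for the barrier in electronic energy above the minimum at the reactant end of the path at B3LYP-D3(BJ)/def2-SVP in the gas phase came out 34.2 kcal/mol too low. Where the saddle point lies among the bond changes is a separate matter: the blind forecast that the transition state would be late does not hold: judged by how far the bond changes have come, the transition state is central.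

Beyond the top, the thing to watch is the amino group between C7 and C5, and the ring bond beside it: at 76% of the stretch of the path in which the bonds change the electronic energy at B3LYP-D3(BJ)/def2-SVP in the gas phase is 81.4 kcal/mol above the minimum at the reactant end of the path, with C6-C7 at 1.47 Å (bond order 0.85), C5-N9 at 1.55 Å (0.91), C7-N9 at 1.76 Å (0.48).

What remains is the sequence of the bond changes. For the ring bond and the bond that is given up, along the path C6-C7 changes before C7-N9. For the two bonds of the migrating nitrogen, the blind forecast that C7-N9 would change before C5-N9 along the path has the numbers leaning against it: beyond the top they put C5-N9 ahead, though not by enough on every measure for a firm call. The forecast that the path would run in two stages does not hold: the path has a single stage.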